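How high is the barrier for the loss of sulfur dioxide from `CC(C)(C)O[C:4]1=[CH:7][CH2:8][S:3](=O)(=O)[CH2:2]1`, and how does the number depend on the kind of energy and the starting point of the count?

The tert-butoxy group sits on C4, which is double-bonded to C7. S3 carries two oxygens and stands between the methylene carbons C2 and C8. The drawn reactant is a five-membered ring. C8-S3 and C2-S3 break, C8-C7 rises to a double bond, C4-C2 rises to a double bond, and C7-C4 drops to a single bond. The products are `C=CC(=C)OC(C)(C)C` and `O=S=O`.

The forecaster reasoned that the two carbon-sulfur bonds would break together in one concerted extrusion. The forecaster expected the tert-butoxy group to ease the barrier slightly and leave the mechanism unchanged. The forecaster reasoned that the products should lie above the reactant in electronic energy, since strong carbon-sulfur bonds would be traded for a new carbon-carbon pi bond. The barrier should exceed the reaction energy.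

First the convention: the level is ωB97M-V/def2-TZVP//B3LYP-D3(BJ)/def2-SVP in the gas phase and the energies are given in electronic energy, unless something else is named; a barrier is counted from the reactant at its lowest located minimum. The calculation finds a barrier in electronic energy above the reactant at its lowest located minimum at ωB97M-V/def2-TZVP//B3LYP-D3(BJ)/def2-SVP in the gas phase that comes to 33.1 kcal/mol. For the height of the climb, the blind forecast of 35.0 kcal/mol for the barrier in electronic energy above the reactant at its lowest located minimum at ωB97M-V/def2-TZVP//B3LYP-D3(BJ)/def2-SVP in the gas phase lies 1.9 kcal/mol over the calculated value and counts as a hit. On the product side stands a reaction energy of 17.1 kcal/mol in electronic energy between the separate, relaxed molecules of the two sides at ωB97M-V/def2-TZVP//B3LYP-D3(BJ)/def2-SVP in the gas phase. The blind forecast of 18.0 kcal/mol for the reaction energy in electronic energy between the separate, relaxed molecules of the two sides at ωB97M-V/def2-TZVP//B3LYP-D3(BJ)/def2-SVP in the gas phase lies 0.9 kcal/mol over the calculated value and counts as a hit.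

Zero-point energy comes first among the corrections: going from electronic energy to electronic energy with zero-point energy at B3LYP-D3(BJ)/def2-SVP in the gas phase lowers the barrier, counted from the reactant at its lowest located minimum, by 1.8 kcal/mol, which gives a barrier in electronic energy with zero-point energy above the reactant at its lowest located minimum at ωB97M-V/def2-TZVP//B3LYP-D3(BJ)/def2-SVP in the gas phase that comes to 31.3 kcal/mol. Enthalpy comes next, as a barrier in enthalpy above the reactant at its lowest located minimum at ωB97M-V/def2-TZVP//B3LYP-D3(BJ)/def2-SVP in the gas phase that comes to 31.7 kcal/mol. For the free energy, going from electronic energy to free energy (harmonic, 1 atm) at B3LYP-D3(BJ)/def2-SVP in the gas phase lowers the barrier, counted from the reactant at its lowest located minimum, by 2.4 kcal/mol, and the result is a barrier in free energy (harmonic, 1 atm) above the reactant at its lowest located minimum at ωB97M-V/def2-TZVP//B3LYP-D3(BJ)/def2-SVP in the gas phase that comes to 30.7 kcal/mol.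

The treatment of low modes after Grimme gives each vibration an entropy between that of a harmonic oscillator and that of a free rotor, the closer to the rotor the softer the vibration, while zero-point energy and enthalpy stay harmonic. This treatment yields a barrier in free energy (low modes after Grimme, 1 atm) above the reactant at its lowest located minimum at ωB97M-V/def2-TZVP//B3LYP-D3(BJ)/def2-SVP in the gas phase that comes to 30.8 kcal/mol. The standard state is the final choice: the harmonic treatment has a barrier in free energy (harmonic, 1 M) above the reactant at its lowest located minimum at ωB97M-V/def2-TZVP//B3LYP-D3(BJ)/def2-SVP in the gas phase that comes to 30.7 kcal/mol, and the low-mode treatment has a barrier in free energy (low modes after Grimme, 1 M) above the reactant at its lowest located minimum at ωB97M-V/def2-TZVP//B3LYP-D3(BJ)/def2-SVP in the gas phase that comes to 30.8 kcal/mol.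

The minimum at the reactant end of the path is a starting point of its own, and counting from it brings a barrier in electronic energy above the minimum at the reactant end of the path at ωB97M-V/def2-TZVP//B3LYP-D3(BJ)/def2-SVP in the gas phase that comes to 32.1 kcal/mol.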